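I begin with the drawing, `CO[C@@H:3]1[C:9](=O)[CH:1]=[C:8]1C(F)F>>CO/[CH:3]=[C:8](\C(F)F)[CH:1]=[C:9]=O`. On the left stands a four-membered ring of C3, C9, C1 and C8. C3 carries the methoxy group and one hydrogen. C9 is the ring's carbonyl carbon, bonded to C3. C1 carries one hydrogen and is double-bonded to C8. C8 carries the difluoromethyl group and is bonded to C3. On the right the ring is gone. C9-C3 breaks. C9-C1 rises to a double bond, C8-C3 rises to a double bond, and C1-C8 drops to a single bond. On the right C9 has two double bonds, one to oxygen and one to C1.

The step drawn here, read from left to right, is an electrocyclic ring opening of a cyclobutenone to a vinylketene.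

The saddle point and the minima on both sides were optimised at B3LYP-D3(BJ)/def2-SVP. Every other level I use is a single point on those geometries. Two questions are open. How high is the barrier at the level of the geometry? How far does it shift at each other level?

I fix the convention now: barriers are counted from the reactant at its lowest located minimum; unless something else is named they are given in electronic energy, in the gas phase, at B3LYP-D3(BJ)/def2-SVP. The calculation gives a barrier in electronic energy above the reactant at its lowest located minimum at B3LYP-D3(BJ)/def2-SVP in the gas phase that comes to 21.5 kcal/mol. For the step as a whole I note a reaction energy in electronic energy between the separate, relaxed molecules of the two sides at B3LYP-D3(BJ)/def2-SVP in the gas phase that comes to -9.2 kcal/mol.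

I stay with this basis set and take the levels one at a time. I write down a barrier in electronic energy above the reactant at its lowest located minimum at B3LYP/def2-SVP//B3LYP-D3(BJ)/def2-SVP in the gas phase that comes to 21.4 kcal/mol. Beside it stands a reaction energy in electronic energy between the separate, relaxed molecules of the two sides at B3LYP/def2-SVP//B3LYP-D3(BJ)/def2-SVP in the gas phase that comes to -9.2 kcal/mol. In electronic energy in the gas phase, the change from B3LYP-D3(BJ)/def2-SVP to B3LYP/def2-SVP//B3LYP-D3(BJ)/def2-SVP moves the barrier, counted from the reactant at its lowest located minimum, by 0.1 kcal/mol, which counts as about the same.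

Next I take another functional on the same basis set. I record a barrier in electronic energy above the reactant at its lowest located minimum at PBE0-D3(BJ)/def2-SVP//B3LYP-D3(BJ)/def2-SVP in the gas phase that comes to 23.8 kcal/mol. For the whole step I have a reaction energy in electronic energy between the separate, relaxed molecules of the two sides at PBE0-D3(BJ)/def2-SVP//B3LYP-D3(BJ)/def2-SVP in the gas phase that comes to -4.8 kcal/mol. In electronic energy in the gas phase, the change from B3LYP-D3(BJ)/def2-SVP to PBE0-D3(BJ)/def2-SVP//B3LYP-D3(BJ)/def2-SVP raises the barrier, counted from the reactant at its lowest located minimum, by 2.4 kcal/mol.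

Now functional and basis set both change. This gives a barrier in electronic energy above the reactant at its lowest located minimum at M06-2X/def2-TZVP//B3LYP-D3(BJ)/def2-SVP in the gas phase that comes to 24.6 kcal/mol. With it goes a reaction energy in electronic energy between the separate, relaxed molecules of the two sides at M06-2X/def2-TZVP//B3LYP-D3(BJ)/def2-SVP in the gas phase that comes to -7.9 kcal/mol. In electronic energy in the gas phase, the change from B3LYP-D3(BJ)/def2-SVP to M06-2X/def2-TZVP//B3LYP-D3(BJ)/def2-SVP raises the barrier, counted from the reactant at its lowest located minimum, by 3.2 kcal/mol.

One functional remains, with two basis sets. I start with a barrier in electronic energy above the reactant at its lowest located minimum at ωB97X-D/def2-TZVP//B3LYP-D3(BJ)/def2-SVP in the gas phase that comes to 24.9 kcal/mol. Beside it I note a reaction energy in electronic energy between the separate, relaxed molecules of the two sides at ωB97X-D/def2-TZVP//B3LYP-D3(BJ)/def2-SVP in the gas phase that comes to -4.8 kcal/mol. In electronic energy in the gas phase, the change from B3LYP-D3(BJ)/def2-SVP to ωB97X-D/def2-TZVP//B3LYP-D3(BJ)/def2-SVP raises the barrier, counted from the reactant at its lowest located minimum, by 3.5 kcal/mol.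

Then comes the other basis set. I get a barrier in electronic energy above the reactant at its lowest located minimum at ωB97X-D/6-311+G(d,p)//B3LYP-D3(BJ)/def2-SVP in the gas phase that comes to 25.5 kcal/mol. For the whole step I write down a reaction energy in electronic energy between the separate, relaxed molecules of the two sides at ωB97X-D/6-311+G(d,p)//B3LYP-D3(BJ)/def2-SVP in the gas phase that comes to -3.8 kcal/mol. In electronic energy in the gas phase, the change from B3LYP-D3(BJ)/def2-SVP to ωB97X-D/6-311+G(d,p)//B3LYP-D3(BJ)/def2-SVP raises the barrier, counted from the reactant at its lowest located minimum, by 4.0 kcal/mol.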